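What sits on the atoms that react? Here is the reaction as drawn: `O=[S:8]1(=O)[CH2:5][CH:3]=[CH:10][C:9](C2CC2)=[CH:6][CH2:4]1>>O=[S:8]=O.C1CC1/[C:9](=[CH:10]/[CH:3]=[CH2:5])[CH:6]=[CH2:4]`. The step drawn here, read from left to right, is a cheletropic loss of sulfur dioxide from a 2,7-dihydrothiepine 1,1-dioxide to a hexa-1,3,5-triene whose middle double bond is cis along the chain. Look at S8 in the seven-membered ring: it carries two doubly bonded oxygens and two methylene carbons, C5 and C4. What stands next to those methylene groups? C5 is bonded to C3, and C3 is double-bonded to C10. C4 is bonded to C6, and C6 is double-bonded to C9. The cyclopropyl group is on C9, and C9 and C10 are joined by a single bond. Which bonds change? C5-S8 breaks and C4-S8 breaks, and the ring opens. S8 ends as the sulfur of sulfur dioxide, `O=S=O`. The other product is the open chain `[CH2:5]=[CH:3]/[CH:10]=[C:9](\[CH:6]=[CH2:4])C1CC1`. What is new in it? C5-C3 rises to a double bond, C10-C9 rises to a double bond, and C6-C4 rises to a double bond. C3-C10 drops to a single bond, and C9-C6 drops to a single bond. C5 and C4 are now the two methylene ends of the chain. B3LYP-D3(BJ)/def2-SVP, gas phase, for energies, geometries and harmonic frequencies alike; in this class one molecule passes through the saddle point, and both barriers count from the reactant at its lowest located minimum. At absolute zero the vibrations still hold energy, the zero-point energy; its change up to the saddle point corrects the electronic barrier. This step has an electronic barrier of 20.3 kcal/mol; with zero-point energy it stands at 17.6 kcal/mol: a correction of -2.7 kcal/mol. 109 steps of the class are counted: their median correction is -2.7 kcal/mol, and four of five run from -3.0 kcal/mol to -2.5 kcal/mol; this step's correction lies inside that range. For a further step of the class: its electronic barrier less 2.7 kcal/mol, margin 0.3 kcal/mol: enough in at least four of five counted steps. For this step the median correction gives 17.6 kcal/mol, the computed barrier 17.6 kcal/mol: a gap of 0.0 kcal/mol, inside the margin. B3LYP-D3(BJ)/def2-SVP puts this step's electronic barrier too low: on the same geometries ωB97M-V/def2-TZVP gives 37.7 kcal/mol.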